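`CCC(CC)[S@@H+:8][Si-:7](C)C`

Let us begin with what you can read off the drawing. Take the sulfur, S8: it has three partners, namely a branched alkyl group of five carbons, bound through its middle carbon, then the hydrogen H8, and then the silicon, Si7. S8 bears a formal positive charge. Next door, Si7 bears a formal negative charge and holds two methyl groups, and on this side it carries no hydrogen. The drawing therefore puts opposite formal charges on two neighbouring atoms. Here is the reaction as drawn: `CCC(CC)[S@@H+:8][Si-:7](C)C>>CCC(CC)[S:8][SiH:7](C)C`.

Now compare the two sides. On the right both formal charges are gone, and the former H8 sits on Si7. The silicon keeps its two methyl groups and stays bonded to S8, and S8 keeps the alkyl group. As drawn, from left to right, this step is a shift of a hydrogen from sulfur to silicon in the Lewis adduct of a silylene with a single thiol molecule, the second half of the insertion into the S-H bond, computed in the gas phase. Two bonds change as drawn: Si7-H8 forms and S8-H8 breaks. The path runs in one stage.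

You need two conventions for the walk along the path. Energies are given in electronic energy at B3LYP-D3(BJ)/def2-SVP in the gas phase and a barrier is counted from the minimum at the reactant end of the path, unless something else is named. The bond orders are of Wiberg's kind, in the IAO basis.

Three things are open for you now: the place of the transition state, the progress of the two bonds there, and the height of the barrier. Start walking, and keep your eye on H8 and its distance to Si7. At 8% of the stretch of the path in which the bonds change, the electronic energy at B3LYP-D3(BJ)/def2-SVP in the gas phase is 6.1 kcal/mol above the minimum at the reactant end of the path, with Si7-H8 at 2.29 Å (bond order 0.07), S8-H8 at 1.37 Å (0.90).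

Where does the transition state lie? The transition state comes at 60% of the stretch of the path in which the bonds change. And how far have the two bonds moved by then, counted in bond order? The two forming and breaking bonds have made 55% of their change in bond order at the transition state, on average: by that measure (under 40% early, over 60% late) it is central; where it lies on the way, in per cent of the stretch, is another measure.

Now look at Si7-H8 and S8-H8 at that point. At 60% of the stretch of the path in which the bonds change, the electronic energy at B3LYP-D3(BJ)/def2-SVP in the gas phase is 9.8 kcal/mol above the minimum at the reactant end of the path, with Si7-H8 at 1.70 Å (bond order 0.49), S8-H8 at 1.60 Å (0.47).

Note that the point at 60% of that stretch is not the path's end: its energy stands 62.2 kcal/mol above the minimum at the product end of the path. The drawn step comes with a -52.4 kcal/mol reaction energy in electronic energy between the minima at the two ends of the path at B3LYP-D3(BJ)/def2-SVP in the gas phase.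

What does the climb to the transition state cost you? H8 passes from S8 to Si7 over a barrier of 9.8 kcal/mol in electronic energy above the minimum at the reactant end of the path at B3LYP-D3(BJ)/def2-SVP in the gas phase. Beside that stands a barrier of 13.4 kcal/mol in electronic energy above the minimum at the reactant end of the path at ωB97M-V/def2-TZVP//B3LYP-D3(BJ)/def2-SVP in the gas phase.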